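Let us read the drawing before anything else. The reactant is `[H]/N=[C:3](/[CH:6]=N/[H])[NH:5]C`. C3 sits in the middle: it carries an imine nitrogen, the amino nitrogen N5 and the carbon C6. N5 bears a methyl group and the hydrogen H5. C6 is itself an imine carbon, with one hydrogen and its own nitrogen. On the product side we find two molecules, `C[N:5]=[C:3]=N` and `N=[CH2:6]`.

Which bonds have to change? The new bond is C6-H5, which forms. The bond N5-H5 breaks, and C3-C6 breaks as well. In the drawing N5-C3 rises to a double bond, so C3 becomes the middle carbon of a cumulated unit. The reacting atoms H5, N5, C3 and C6 close a ring of four atoms at the transition state.

What would one anticipate from the structures alone? The forecaster reasoned that a four-membered hydrogen transfer should be costly, with a bent arrangement at the bridging hydrogen expected and with no lone pair expected to relay the transfer. It reasoned that the products should lie above the reactant, since a carbon-carbon single bond and a nitrogen-hydrogen bond would be traded for a cumulated unit and a small imine. The forecaster thought the substituents would matter little to the barrier. The forecaster pictured the carbon-carbon bond as stretched a good deal at the saddle point. The nitrogen-hydrogen bond, it thought, would be stretched less in absolute length. In fractional loss of bond order, the forecaster expected the carbon-carbon cleavage to be the more advanced of the two.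

Now we turn to the saddle point itself. The calculation gives 1.39 Å for C6-H5 and 1.32 Å for N5-H5 and 1.96 Å for C3-C6 at the transition state. On the nitrogen-hydrogen distance: the forecast of 1.30 Å for N5-H5 came out 0.02 Å too short, which counts as a hit. On the carbon-carbon distance: the forecast of 2.05 Å for C3-C6 came out 0.09 Å too long, which counts as a hit.

How far has each bond changed in that picture? We need a convention here: the bond orders are of Wiberg's kind, in the IAO basis and the charges are IAO charges, at B3LYP-D3(BJ)/def2-SVP on the data set's geometries. On the carbon-carbon bond the calculation says that C3-C6 stands at 60% of its change in bond order at the transition state, and on the two bonds to hydrogen that N5-H5 stands at 55% of its change in bond order, while C6-H5 stands at 40% of its change in bond order. On the breaking carbon-carbon bond and the forming carbon-hydrogen bond: C3-C6 is further along than C6-H5 at the transition state. On the two breaking bonds: the bond order of N5-H5 at the transition state, 0.39, and that of C3-C6, 0.40, are about the same. On those same two bonds: the blind forecast that C3-C6 would be further along than N5-H5 at the transition state stays open: the calculation does not settle it. For the three bonds as a group, the three forming and breaking bonds have made 51% of their change in bond order on average at the transition state, and the saddle point is central.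

Where does the charge sit in the four-membered ring? The calculation puts 0.28 e on H5 at the transition state and -0.18 e on C6, the two atoms of the forming bond.

Only now do we ask how high the barrier is. For the energies, what follows is electronic energy at B3LYP-D3/TZVP in the gas phase wherever nothing else is named, with each barrier counted from the reactant as the data set optimised it on its own. The saddle point and the energies, at B3LYP-D3/TZVP, come from the RGD1 data set, which assigned the saddle point to this reaction with a trained classifier and reports no path followed from it at a DFT level; ours, on the data set's geometries, are the bond orders and charges, at B3LYP-D3(BJ)/def2-SVP. The calculation gives a 91.0 kcal/mol barrier in electronic energy at B3LYP-D3/TZVP in the gas phase (above the reactant as the data set optimised it on its own). On the barrier: the blind forecast of 58.0 kcal/mol for the barrier in electronic energy at B3LYP-D3/TZVP in the gas phase (above the reactant as the data set optimised it on its own) came out 33.0 kcal/mol too low. For the two sides the calculation gives a reaction energy of 23.5 kcal/mol in electronic energy at B3LYP-D3/TZVP in the gas phase (between the molecules of the two sides, each as the data set optimised it on its own). For the way back, carbodiimide plus methanimine, it gives a reverse barrier of 67.5 kcal/mol in electronic energy at B3LYP-D3/TZVP in the gas phase (above the separate products, each as the data set optimised it on its own).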